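`C[N+:4](=[CH2:9])[N-:1]C(=O)C(F)(F)F.C[C:3]#[CH:5]`

Study notes on one step; groups on the reacting atoms come first. N1 carries a formal negative charge and a trifluoroacetyl group, so an amide-type carbonyl sits right next to it, with the trifluoromethyl group one atom further out. N4, its neighbour, carries a formal positive charge and a methyl group, and it is double-bonded to C9, a bare methylene end with two hydrogens. In the other molecule, C3 bears a methyl group and C5 bears one hydrogen, and the two are joined by a triple bond.

The step as drawn: `C[N+:4](=[CH2:9])[N-:1]C(=O)C(F)(F)F.C[C:3]#[CH:5]>>C[N:4]1[CH2:9][CH:5]=[C:3](C)[N:1]1C(=O)C(F)(F)F`.

As drawn, from left to right, this step is a 1,3-dipolar cycloaddition of an azomethine imine to an alkyne.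

Partner A is `[CH2:9]=[N+:4](C)[N-:1]C(=O)C(F)(F)F`, which bears N1, N4 and C9, and partner B is `[CH:5]#[C:3]C`, which bears C3 and C5.

Two bonds form, C9-C5 and N1-C3. The product is a five-membered ring. C9-N4 drops to a single bond, and C5-C3 is drawn double in the product. The formal charges on N1 and N4 are gone on the right-hand side.

Now what the structures alone suggested. The forecaster reasoned that the trifluoroacetyl group would drain density from N1 and leave C9 as the electrophilic end. The forecaster expected the methyl group on C3 to enrich the triple bond and to push the larger frontier coefficient toward C5. The forecaster concluded that C5 would pair with C9 while N1 would lag in bonding to C3. That would make C9-C5 the shorter, more developed bond at the transition state, with N1-C3 longer and looser. For the height of the climb, the forecaster argued that an unactivated alkyne should be a poor partner and that the acyl group would make the dipole less nucleophilic.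

On to the saddle point. The optimised structure has 2.05 Å for C9-C5 and 2.62 Å for N1-C3 at the transition state.

The forecast of 2.15 Å for C9-C5 is 0.10 Å longer than the calculated value and counts as a hit.

Over at the nitrogen end, the forecast of 2.40 Å for N1-C3 is 0.22 Å shorter than the calculated value.

For scale, the path finishes with C9-C5 at 1.50 Å at the product end of the path and N1-C3 at 1.43 Å.

One convention before counting progress: by bond order is meant the Wiberg bond order in the IAO basis, by charge the IAO charge, at B3LYP-D3(BJ)/def2-SVP. The bond order of C9-C5 at the transition state, 0.41, is larger than that of N1-C3, 0.15. C9-C5 has covered 40% of the way to its product bond order at the transition state, and N1-C3 has covered 15% of the way to its product bond order.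

Along the path N1-C3 lags behind C9-C5.

Now the sequence of the two bonds. The blind forecast that C9-C5 would be further along than N1-C3 at the transition state holds: at the transition state, C9-C5 is further along than N1-C3.

Placing the saddle point along the path: the two forming bonds have made 27% of their change in bond order on average at the transition state, and the transition state is early. The path runs in one stage.

Which way does charge move? Partner B has given up 0.07 e of charge at the transition state, and partner A has taken up 0.07 e of charge at the transition state. The orbitals say the same thing in their own terms: the gap from the HOMO of partner B to the LUMO of partner A at B3LYP-D3(BJ)/def2-SVP, 5.1 eV, is smaller than the gap from the HOMO of partner A to the LUMO of partner B at B3LYP-D3(BJ)/def2-SVP, 8.2 eV.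

Energies next. Energies are given in free energy (low modes after Grimme, 1 M) at ωB97M-V/def2-TZVP//B3LYP-D3(BJ)/def2-SVP in the gas phase and a barrier is counted from the complex of the two partners, unless something else is named.

For the climb itself, the calculation arrives at a barrier of 18.3 kcal/mol in free energy (low modes after Grimme, 1 M) above the complex of the two partners at ωB97M-V/def2-TZVP//B3LYP-D3(BJ)/def2-SVP in the gas phase.

The blind forecast of 22.0 kcal/mol for the barrier in free energy (low modes after Grimme, 1 M) above the complex of the two partners at ωB97M-V/def2-TZVP//B3LYP-D3(BJ)/def2-SVP in the gas phase lies 3.7 kcal/mol over the calculated value.

What does it take to bend each partner into shape? The electronic distortion energy of partner B at B3LYP-D3(BJ)/def2-SVP in the gas phase, 10.0 kcal/mol, is smaller than that of partner A, 14.3 kcal/mol. The 14.3 kcal/mol of electronic energy to distort partner A, the 10.0 kcal/mol of electronic energy to distort partner B and the electronic interaction energy of -19.3 kcal/mol between them add up to the barrier of 5.0 kcal/mol in electronic energy above the separated molecules at B3LYP-D3(BJ)/def2-SVP in the gas phase.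

Where does the step end? The path closes with a reaction energy of -41.8 kcal/mol in free energy (low modes after Grimme, 1 M) between the minima at the two ends of the path at ωB97M-V/def2-TZVP//B3LYP-D3(BJ)/def2-SVP in the gas phase.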